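The ring to start from has four atoms, and it exists at the saddle point of this step: `C[C:4](=O)[C:9](N)=O.CO[CH:3]=[CH2:5]>>CO[CH:3]([C:9](N)=O)[CH2:5][C:4](C)=O`. A class here gathers steps in which the same bonds change; in this step two carbon-carbon bonds form, a carbon-carbon bond breaks and a carbon-carbon double bond becomes a single bond; its fellow members are steps that start from two molecules, from a public data set, recomputed here. The class takes in which changing bonds share an atom and leaves out all else in a structure; in size the members go up to 10 non-hydrogen atoms.

Now the partners, for future me. One is pyruvamide, `C[C:4](=O)[C:9](N)=O`, a short chain of two neighbouring carbonyl carbons. The ketone carbon C4 carries a methyl group and its oxygen. The amide carbon C9 carries its oxygen and an amino group. The other partner is methyl vinyl ether, `CO[CH:3]=[CH2:5]`. Here C3 carries a methoxy group and one hydrogen, and it is double-bonded to C5, a methylene end with two hydrogens.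

At the saddle point the ring runs C3, C5, C4, C9 and back to C3, with two neighbours from each molecule. All four ring atoms are carbon. Take the changes bond by bond. C9-C4, the link between the two carbonyl carbons, breaks. C3-C9 forms, which puts the amide carbon on the methoxy-bearing carbon. C5-C4 forms, which puts the ketone carbon on the methylene end. C3-C5 drops to a single bond. Easy to get this pairing backwards, so note it plainly: amide carbon to C3, ketone carbon to C5.

What is new in the product, `CO[CH:3]([C:9](N)=O)[CH2:5][C:4](C)=O`: C3 now bears the amide group through C9, beside its methoxy group and hydrogen, and C5 bears the acetyl group through C4.

The two barriers are taken from the separated molecules; one level serves throughout, B3LYP-D3(BJ)/def2-SVP, for geometries and harmonic frequencies too; free energies are for ideal gases at 1 atm each, 298.15 K; in this class two molecules meet at the saddle point. A free energy of activation holds more than the electronic barrier: the changes in zero-point energy and thermal enthalpy, and the entropy change times minus the temperature. This step's barrier is 45.4 kcal/mol in electronic energy and 59.7 kcal/mol in free energy: a correction of +14.3 kcal/mol. The entropy term alone comes to +14.2 kcal/mol: at the saddle point two molecules move as one unit, and free motion has turned into vibration. Four in five of 186 counted steps of the class show a correction from +12.2 kcal/mol to +15.2 kcal/mol, median +13.8 kcal/mol; this step's correction lies inside that range. Adding 13.8 kcal/mol to the electronic barrier of each of these steps gave the one in free energy to within 1.6 kcal/mol in at least four cases in five: the margin to keep. 45.4 kcal/mol plus 13.8 kcal/mol makes 59.2 kcal/mol; computed: 59.7 kcal/mol; the gap, 0.5 kcal/mol, lies inside the margin.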